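I look at the step as drawn: `CS[C:6](=[S:3])[O:8][CH2:2]/[CH:7]=[CH:5]/c1cccc([N+](=O)[O-])c1>>CS[C:6]([S:3][C@@H:5](c1cccc([N+](=O)[O-])c1)[CH:7]=[CH2:2])=[O:8]`. C6 carries three groups: a sulfur with a methyl group on it, the doubly bonded S3, and O8. O8 links on to the methylene carbon C2. C2 is joined to C7, and C7 is double-bonded to C5. C5 bears a benzene ring with a nitro group. On the product side, C5 carries S3, that same ring and C7, and C7 now ends in a double bond to the methylene C2. C6 still holds the sulfur with the methyl group, and it also holds S3 and a doubly bonded O8.

Now I read off the bond changes. S3-C5 forms. O8-C2 breaks. S3-C6 drops to a single bond and C6-O8 rises to a double bond. C7-C5 drops to a single bond and C2-C7 rises to a double bond.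

As drawn, from left to right, this step is a [3,3] rearrangement of an O-allylic thiono compound to the S-allylic thiolo compound, drawn as one step.

In the calculation, the reacting atoms at the saddle point form a ring of six atoms, in a boat.

I have four questions. How high is the saddle point? How does that number move with the kind of energy? From where do I count it? Where does the step lead?

What follows is electronic energy at ωB97M-V/def2-TZVP on geometries from B3LYP-D3(BJ)/def2-SVP in the gas phase, with each barrier counted from the reactant at its lowest located minimum, wherever nothing else is named. The calculation gives a 31.2 kcal/mol barrier at ωB97M-V/def2-TZVP//B3LYP-D3(BJ)/def2-SVP in the gas phase, in electronic energy, above the reactant at its lowest located minimum.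

I go through the kinds of energy in turn. Zero-point energy is the vibrational energy that a molecule keeps even in its lowest state. With that term in place, I have a 29.5 kcal/mol barrier at ωB97M-V/def2-TZVP//B3LYP-D3(BJ)/def2-SVP in the gas phase, in electronic energy with zero-point energy, above the reactant at its lowest located minimum. At B3LYP-D3(BJ)/def2-SVP in the gas phase, electronic energy with zero-point energy in place of electronic energy lowers the barrier, counted from the reactant at its lowest located minimum, by 1.7 kcal/mol.

Next the climb comes out as a 29.3 kcal/mol barrier at ωB97M-V/def2-TZVP//B3LYP-D3(BJ)/def2-SVP in the gas phase, in enthalpy, above the reactant at its lowest located minimum. At B3LYP-D3(BJ)/def2-SVP in the gas phase, enthalpy in place of electronic energy lowers the barrier, counted from the reactant at its lowest located minimum, by 1.9 kcal/mol.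

I write down a 31.0 kcal/mol barrier at ωB97M-V/def2-TZVP//B3LYP-D3(BJ)/def2-SVP in the gas phase, in free energy (harmonic, 1 atm), above the reactant at its lowest located minimum. At B3LYP-D3(BJ)/def2-SVP in the gas phase, free energy (harmonic, 1 atm) in place of electronic energy moves the barrier, counted from the reactant at its lowest located minimum, by 0.2 kcal/mol: the two values count as about the same.

I turn to the treatment of the low modes. That step yields a 30.4 kcal/mol barrier at ωB97M-V/def2-TZVP//B3LYP-D3(BJ)/def2-SVP in the gas phase, in free energy (low modes after Grimme, 1 atm), above the reactant at its lowest located minimum. At B3LYP-D3(BJ)/def2-SVP in the gas phase, free energy (low modes after Grimme, 1 atm) in place of electronic energy moves the barrier, counted from the reactant at its lowest located minimum, by 0.8 kcal/mol: the two values count as about the same.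

The standard state comes last. I note a 31.0 kcal/mol barrier at ωB97M-V/def2-TZVP//B3LYP-D3(BJ)/def2-SVP in the gas phase, in free energy (harmonic, 1 M), above the reactant at its lowest located minimum. Beside it stands a 30.4 kcal/mol barrier at ωB97M-V/def2-TZVP//B3LYP-D3(BJ)/def2-SVP in the gas phase, in free energy (low modes after Grimme, 1 M), above the reactant at its lowest located minimum.

Now the starting point. One molecule rearranges here, so there are no two partners to separate. The path has its own minimum at the reactant end. From there I count a 31.2 kcal/mol barrier at ωB97M-V/def2-TZVP//B3LYP-D3(BJ)/def2-SVP in the gas phase, in electronic energy, above the minimum at the reactant end of the path.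

Now I go to the far end of the step. The step shows a reaction energy of -6.8 kcal/mol at ωB97M-V/def2-TZVP//B3LYP-D3(BJ)/def2-SVP in the gas phase, in electronic energy, between the minima at the two ends of the path. It also has a reaction energy of -4.4 kcal/mol at B3LYP-D3(BJ)/def2-SVP in the gas phase, in electronic energy, between the minima at the two ends of the path.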